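What stands at the reacting atoms, and what is drawn to happen there? The step is drawn as `COC(=O)C[C:7](=[O:8])[SiH:4](C)C>>COC(=O)C[C:7][O:8][SiH:4](C)C`. As drawn, from left to right, this step is a 1,2-shift of silicon from carbon to oxygen in an acylsilane.

What is the molecule on the left? It is a methyl ester whose carbonyl carbon is joined through one methylene carbon to a second carbonyl carbon, C7, which is double-bonded to O8. Silicon, Si4, is bonded directly to C7 and carries one hydrogen and two methyl groups.

What is the molecule on the right? It is an isomer of the first, with the same atoms joined in a different order. Si4 stands on O8, and O8 links Si4 to C7. C7 has two bonds in this drawing and no formal charge, which makes it a carbene carbon.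

Which bonds differ between the two sides? Si4-O8 is the new bond, made to the oxygen that is a carbonyl oxygen on the left. Si4-C7 is gone. C7-O8 drops to a single bond.

How do the reacting atoms count their bonds? C7 has four bond lines on the left and two on the right. Si4 has four on each side, and O8 has two on each side.

Geometries, harmonic frequencies and energies are all computed at B3LYP-D3(BJ)/def2-SVP in the gas phase; throughout this class one molecule becomes another; for both reaction energies the reactant side's energy is taken off the product side's: a difference between the reactant and the product, each at its lowest located minimum. The electronic reaction energy of this step, 32.3 kcal/mol, becomes 31.4 kcal/mol with zero-point energy: the correction amounts to -0.9 kcal/mol. Every vibration keeps some energy even at absolute zero, its zero-point energy; no molecule is gained or lost here, so the correction reflects stiffer or softer vibrations, not more or fewer of them. For the 14,077 computed steps of whatever class in which one molecule becomes another, the largest with 26 non-hydrogen atoms, the median correction is 0.0 kcal/mol, four in five from -0.9 kcal/mol to +1.8 kcal/mol; a step of an unknown class can go by its electronic reaction energy alone, give or take 1.8 kcal/mol. -0.7 kcal/mol is the median correction of 105 counted steps of this one class; four in five of them lie from -0.9 kcal/mol to -0.3 kcal/mol; this step lies at the lower end of that range. To estimate the reaction energy with zero-point energy of a further step of this class, take 0.7 kcal/mol off its electronic reaction energy and allow 0.4 kcal/mol (how far that range reaches from its median); what the margin covers is the correction's spread, not the error of a reaction energy. Worked on this step, the rule by the count of molecules keeps 32.3 kcal/mol; computed: 31.4 kcal/mol; 0.9 kcal/mol apart, inside the count's margin of 1.8 kcal/mol. The class's rule yields 32.3 kcal/mol less 0.7 kcal/mol, that is 31.6 kcal/mol, and leaves 0.2 kcal/mol to the computed 31.4 kcal/mol: inside the class's margin of 0.4 kcal/mol; here the class's rule comes nearer.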